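We begin with what the forecaster could see and what it could not: the drawn structures and the changing bonds, with no number from the calculation. So let us put the step on the board: `C[CH2:3]\[CH:7]=[CH:2]/[CH:9]=[CH:5]\C=C\C(F)(F)F>>C/[CH:3]=[CH:7]/[CH:2]=[CH:9]\[CH2:5]/C=C/C(F)(F)F`. H3 is bonded to C3, which also carries the methyl group. C5 carries the vinyl group that ends in the trifluoromethyl group. We read off the drawing that H3-C3 breaks and H3-C5 forms. C3-C7 rises to a double bond and C2-C9 rises to a double bond, while C7-C2 drops to a single bond and C9-C5 drops to a single bond.

As drawn, from left to right, this step is a [1,5]-sigmatropic hydrogen shift.

The forecaster reasoned that the reactant was a conjugated triene. It expected the vinyl unit to be cut off from the diene in the product. The methyl group on a double bond should repay that loss only in part. The forecaster concluded that the step would be somewhat uphill. That should push the transition state modestly toward the product side, with the breaking bond to C3 a little longer than the forming bond to C5. The forecaster expected the trifluoromethyl group to raise the barrier slightly. It concluded that the transition state would be central, with the hydrogen roughly midway and slightly displaced toward C5.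

Now we turn to the calculation, which locates a saddle point with a single imaginary frequency of 1435i cm-1. The path runs in one stage, and along the path H3-C3 and H3-C5 change together. Looking at the motion itself, of the stretching of the two forming and breaking bonds in the imaginary mode, H3-C3 makes up 52%.

We take the departing side now. The optimised path has H3-C3 measuring 1.10 Å at the reactant end of the path and H3-C3 measuring 1.43 Å at the transition state. The forecast of 1.46 Å for H3-C3 is 0.03 Å longer than the calculated value and counts as a hit.

On the receiving side we find H3-C5 measuring 1.11 Å at the product end of the path and H3-C5 measuring 1.48 Å at the transition state. The forecast of 1.40 Å for H3-C5 is 0.08 Å shorter than the calculated value and counts as a hit. H3-C5 at the transition state, 1.48 Å, is longer than H3-C3, 1.43 Å.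

A word on our scale: the charges are IAO charges and the bond orders are of Wiberg's kind, in the IAO basis, at B3LYP-D3(BJ)/def2-SVP. The migrating atom appears as H3 with a charge of 0.13 e at the reactant end of the path and H3 with a charge of 0.14 e at the transition state. The carbon it leaves appears as C3 with a charge of -0.23 e at the reactant end of the path and C3 with a charge of -0.18 e at the transition state. The carbon it reaches appears as C5 with a charge of -0.15 e at the reactant end of the path and C5 with a charge of -0.21 e at the transition state.

The two bonds to hydrogen come with a bond order of 0.46 for H3-C3 and a bond order of 0.42 for H3-C5. Along the carbon chain we have a bond order of 1.40 for C3-C7 and a bond order of 1.54 for C2-C9. Beside them stand a bond order of 1.38 for C7-C2 and a bond order of 1.29 for C9-C5. How far have the bonds to hydrogen come? H3-C3 has covered 51% of the way to its product bond order, and H3-C5 has covered 45% of the way to its product bond order. On average the two forming and breaking bonds stand at 48% of their change in bond order. As to its place on the path, the blind forecast that the transition state would be central holds: the saddle point is central.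

That leaves the height of the climb, and we fix our convention for it: barriers are counted from the reactant at its lowest located minimum; unless something else is named they are given in electronic energy, in the gas phase, at B3LYP-D3(BJ)/def2-TZVP//B3LYP-D3(BJ)/def2-SVP. In the calculation, with the saddle point and the minima on both sides kept as optimised at B3LYP-D3(BJ)/def2-SVP, the barrier in electronic energy above the reactant at its lowest located minimum in the gas phase comes to 38.6 kcal/mol at B3LYP-D3(BJ)/def2-SVP, 43.5 kcal/mol at B3LYP/6-31G(d), 41.0 kcal/mol at M06-2X/6-31G(d), 36.5 kcal/mol at PBE0-D3(BJ)/def2-SVP and 40.3 kcal/mol at B3LYP-D3(BJ)/def2-TZVP. The blind forecast of 36.0 kcal/mol for the barrier in electronic energy above the reactant at its lowest located minimum at B3LYP-D3(BJ)/def2-TZVP//B3LYP-D3(BJ)/def2-SVP in the gas phase lies 4.3 kcal/mol under the calculated value.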